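Bonds to make and break in `FC(F)(F)[C:1]([O:2][C@H:4](C1OCCO1)[CH:5]=[CH2:9])=[NH:7]>>FC(F)(F)[C:1](=[O:2])[NH:7][CH2:9]/[CH:5]=[CH:4]\C1OCCO1`: N7-C9 has to form and O2-C4 has to break. The step drawn here, read from left to right, is a [3,3]-sigmatropic rearrangement of an allylic imidate to an amide (the Overman type).

Notes on the reactant, `[CH2:9]=[CH:5][C@H:4]([O:2][C:1](=[NH:7])C(F)(F)F)C1OCCO1`. C1 is the imidate carbon: it carries a trifluoromethyl group, a double bond to N7 and a single bond to O2. N7 bears one hydrogen and has no other partner. O2 links C1 to C4. C4 is a stereocentre, drawn with a defined configuration, and holds one hydrogen, the vinyl unit made of C5 and C9, and a dioxolane ring. That ring has five atoms, two oxygens and three carbons, and it is attached through the carbon that lies between its two oxygens. None of the ring's bonds is among those that change. C9 is the methylene end of the vinyl unit, and in the reactant it has no bond to N7.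

Four further bonds change order. C1-O2 rises to a double bond and N7-C1 drops to a single bond. C4-C5 rises to a double bond and C5-C9 drops to a single bond. At the saddle point the six reacting atoms N7, C1, O2, C4, C5 and C9 form a ring, a chair.

The product, `[O:2]=[C:1]([NH:7][CH2:9]/[CH:5]=[CH:4]\C1OCCO1)C(F)(F)F`, is an amide: O2 is now the carbonyl oxygen on C1, and N7 bears its hydrogen and the new link to the methylene carbon C9. C4 is no longer a stereocentre. The new alkene between C4 and C5 is drawn cis, with C9 and the dioxolane ring on the same side.

The geometries come from B3LYP-D3(BJ)/def2-SVP; the barriers, electronic energies in the gas phase, count from the reactant at its lowest located minimum. This step's barrier reads 33.9 kcal/mol at B3LYP-D3(BJ)/def2-SVP and 34.7 kcal/mol at B3LYP-D3(BJ)/def2-TZVP, a move by +0.8 kcal/mol. That move has a median of -1.3 kcal/mol in its class (85 steps computed alike) and runs from -2.3 kcal/mol to -0.1 kcal/mol in eight of ten: this step lies over the upper end of that span. What to allow for on a next step of this class computed alike: 1.2 kcal/mol around the barrier at B3LYP-D3(BJ)/def2-SVP with the class's median added, as in eight of ten or more of these steps. For this step the sum is 32.6 kcal/mol and the barrier at B3LYP-D3(BJ)/def2-TZVP 34.7 kcal/mol: 2.1 kcal/mol apart, outside the allowance; with nothing added the two barriers lie 0.8 kcal/mol apart; this step is itself among the 85 steps counted.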